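`[CH2:9]=[N+:7]=[N-:3].COB(OC)[C:8]#[CH:6]`

What does one acetyl group on C9 do to the ring closure between `C=[N+]=[N-]` and `C#CB(OC)OC`?

The hydrogen member runs as `[CH2:9]=[N+:7]=[N-:3].COB(OC)[C:8]#[CH:6]>>COB(OC)[C:8]1=[CH:6][CH2:9][N:7]=[N:3]1`. Its two new bonds are C9-C6 and N3-C8, C9-N7 drops to a single bond, and C6-C8 drops from a triple to a double bond. The ring drawn in `COB(OC)[C:8]1=[CH:6][CH2:9][N:7]=[N:3]1` has five atoms: C8, C6, C9, N7 and N3. The acetyl member starts from `CC(=O)[CH:9]=[N+:7]=[N-:3]` with the same partner and ends at `COB(OC)[C:8]1=[CH:6][C@@H:9](C(C)=O)[N:7]=[N:3]1`. The one change is an acetyl group in place of a hydrogen on C9. C9 gains a bond in this step, and the acetyl group stands directly on it.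

Two things are open. What does that group do to the barrier? And does it reach only C9-C6, the bond at its own atom, or also N3-C8, the bond that forms at the other end of the three-atom chain?

The barrier comes first. The level is ωB97M-V/def2-TZVP//B3LYP-D3(BJ)/def2-SVP in the gas phase and the energies are given in electronic energy, unless something else is named; a barrier is counted from the complex of the two partners. As computed, from the hydrogen member to the acetyl member the barrier in electronic energy above the complex of the two partners at ωB97M-V/def2-TZVP//B3LYP-D3(BJ)/def2-SVP in the gas phase goes up by 4.7 kcal/mol, from 16.0 kcal/mol to 20.7 kcal/mol.

The transition states come next, one bond at a time. The acetyl group stands on C9. The bond to ask about next is C9-C6. How long is it at each saddle point? In the optimised structures, C9-C6 at the transition state of the hydrogen member, 2.13 Å, is longer than that bond at the transition state of the acetyl member, 2.06 Å.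

N3 stands two bonds from C9. What length does N3-C8 reach? For this bond, the computed geometries show that N3-C8 at the transition state of the acetyl member, 2.42 Å, is shorter than that bond at the transition state of the hydrogen member, 2.56 Å.

Which of the two new bonds has come further in each member? Bond orders are Wiberg bond orders in the IAO basis, at B3LYP-D3(BJ)/def2-SVP. C9-C6 is further along than N3-C8 at the transition state of the hydrogen member. Likewise, C9-C6 is further along than N3-C8 at the transition state of the acetyl member.

How much of their change have the two bonds made on average, and where on the path do the saddle points stand? The mean share of their change in bond order that the two forming bonds have made at the transition state of the hydrogen member, 26%, and that at the transition state of the acetyl member, 30%, are about the same, and the transition state is early in both members.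

How evenly do the two bonds change? In the calculation, the synchronicity at the transition state of the acetyl member, 0.73, is larger than that at the transition state of the hydrogen member, 0.66.

Where does the step end? The calculation finds that the reaction energy in electronic energy between the minima at the two ends of the path at ωB97M-V/def2-TZVP//B3LYP-D3(BJ)/def2-SVP in the gas phase for the hydrogen member, -48.3 kcal/mol, is lower than that for the acetyl member, -37.9 kcal/mol.

Does the N3-C8 distance at the transition state go along with the barrier in this pair?

In this pair the lower barrier in electronic energy above the complex of the two partners at ωB97M-V/def2-TZVP//B3LYP-D3(BJ)/def2-SVP in the gas phase goes with the longer N3-C8 distance at the transition state.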